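Student: Looking only at the drawing, what changes in this step, and between which atoms?

Tutor: Start with the groups at the reacting atoms, as the drawing has them: `C[S@@:9](=[O:5])[CH2:7][CH2:2]c1cccc(C#N)c1>>C[S:9][OH:5].N#Cc1cccc([CH:2]=[CH2:7])c1`.

The step drawn here, read from left to right, is a sulfoxide syn elimination.

The reactant is one molecule, a chain of two carbons with a sulfur at one end and a benzene ring at the other. S9 bears a methyl group and O5, the latter drawn with a double bond, and the drawing gives S9 a defined configuration. C7 is a methylene carbon bonded to S9. Its neighbour C2 is a second methylene carbon, which holds H2 and the benzene ring, and that ring has a cyano group meta to C2.

The product side holds two molecules. One is methanesulfenic acid, `C[S:9][OH:5]`, in which a single bond joins S9 to O5 and O5 carries the former H2. The other is a benzonitrile with a vinyl group meta to the cyano group, `C=Cc1cccc(C#N)c1`.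

The new bond is H2-O5. H2-C2 breaks, and C7-S9 breaks in the same step. C2-C7 rises to a double bond, and these two carbons make up the vinyl group. The defined configuration at S9 has no counterpart on the product side, where the sulfur carries two substituents.

A reaction energy here is the product side's energy less the reactant side's, taken between the separate, relaxed molecules of the two sides; a single level serves throughout, B3LYP-D3(BJ)/def2-SVP in the gas phase, for geometries and harmonic frequencies too; throughout this class one molecule becomes two. This step has an electronic reaction energy of 11.4 kcal/mol; with zero-point energy it stands at 8.6 kcal/mol: a correction of -2.8 kcal/mol. Splitting one molecule into two turns some vibrations into free motion; each vibration holds zero-point energy even at absolute zero, and the product side carries less of that energy. Across all classes, over 8,144 computed steps in which one molecule becomes two (none larger than 24 non-hydrogen atoms), the middle one of the corrections is -3.8 kcal/mol; four in five stay between -5.0 kcal/mol and -2.4 kcal/mol; so a step of no known class is estimated by its electronic reaction energy less 3.8 kcal/mol, with 1.4 kcal/mol as the margin. Counting this class alone, 93 steps give a median correction of -2.9 kcal/mol, four in five between -3.2 kcal/mol and -2.5 kcal/mol; this step's own correction lies inside that range. With the class known, take 2.9 kcal/mol off a further step's electronic reaction energy to get the one with zero-point energy, with a margin of 0.4 kcal/mol (how far that range reaches from its median); both margins are on the correction between the two kinds of energy, neither on the level's own error. Worked on this step, the rule by the count of molecules gives 7.6 kcal/mol; computed: 8.6 kcal/mol; 1.0 kcal/mol apart, inside the count's margin of 1.4 kcal/mol. The class's rule on this step: 11.4 kcal/mol less 2.9 kcal/mol gives 8.5 kcal/mol, 0.1 kcal/mol from the computed 8.6 kcal/mol, inside the class's margin of 0.4 kcal/mol; of the two the class's rule lands nearer. The def2-SVP basis is too small for the bonds of oxidised sulfur. On the same geometries the more reliable ωB97M-V/def2-TZVP gives this step an electronic reaction energy of +18.6 kcal/mol.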